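`CC(=O)c1ccc([C@H:1]2[CH:7]=[CH:6][CH2:4][O:5][S@:2]2=O)cc1>>CC(=O)c1ccc(/[CH:1]=[CH:7]/[CH:6]=[CH2:4])cc1.O=[S:2]=[O:5]`

`O=[S@@:2]1[O:5][CH2:4][CH:6]=[CH:7][C@@H:1]1c1c(F)c(F)c(F)c(F)c1F>>O=[S:2]=[O:5].Fc1c(F)c(F)c(/[CH:1]=[CH:7]/[CH:6]=[CH2:4])c(F)c1F`

The two reactions drawn here belong to one class: read from left to right, each is a retro-hetero-Diels-Alder loss of sulfur dioxide from a sultine to a diene.

The 4-acetylphenyl member and the pentafluorophenyl member start from the same six-membered ring, which runs C1, S2, O5, C4, C6, C7 and back to C1. S2 also carries an oxygen outside the ring, joined by a double bond. C7 and C6 share the ring's one carbon-carbon double bond, C4 is a methylene carbon, and C1 bears one hydrogen and an aryl group. Two bonds break: C1-S2 and C4-O5. The ring therefore comes apart into two molecules. In the same step, C7-C6 drops to a single bond, and C1-C7 and C6-C4 each rise to a double bond. O5-S2 also rises to a double bond. The four carbons C1, C7, C6 and C4 leave as a diene with the aryl group on C1 and a methylene end at C4. S2 leaves with its two oxygens as sulfur dioxide.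

The one change is the aryl group on C1, an atom at one end of the breaking C1-S2 bond. In the 4-acetylphenyl member, a benzene ring is bonded directly to C1, and its acetyl group stands on the ring carbon opposite that link. In the pentafluorophenyl member, a benzene ring is also bonded directly to C1, and each of its five other ring carbons carries a fluorine.

Electronic energy and the gas phase apply to every barrier here; one set of geometries, from B3LYP-D3(BJ)/def2-SVP, serves both levels; gaps of 1.0 kcal/mol or less are left uncalled; for either member a barrier is the height above the reactant at its lowest located minimum. The 4-acetylphenyl member's barrier stands at 17.9 kcal/mol and the pentafluorophenyl member's at 16.6 kcal/mol at B3LYP/def2-SVP; between the two lies a gap of 1.3 kcal/mol, the pentafluorophenyl member being the lower. At B3LYP-D3(BJ)/def2-SVP one finds a barrier of 18.1 kcal/mol for the 4-acetylphenyl member and of 17.3 kcal/mol for the pentafluorophenyl member: 0.8 kcal/mol apart, and so too close to call. The change from B3LYP/def2-SVP to B3LYP-D3(BJ)/def2-SVP moves the 4-acetylphenyl member's barrier by +0.2 kcal/mol and the pentafluorophenyl member's by +0.7 kcal/mol; the pentafluorophenyl member's barrier less the 4-acetylphenyl member's makes a gap of -1.3 kcal/mol before the change and of -0.8 kcal/mol after, a move of 0.5 kcal/mol. With 240 pairs of 221 reactions of this class counted, the same change of level moves a barrier by 0.4 kcal/mol in the median and a pair's gap by 0.2 kcal/mol, sizes without sign; eight of ten gaps move by 0.6 kcal/mol or less; of the 113 pairs whose gap is called at B3LYP/def2-SVP, the order at B3LYP-D3(BJ)/def2-SVP is the same in 105, the reverse in none and too close to call in 8; the count takes in this pair too. As for a further pair of this class, take the gap at B3LYP/def2-SVP as the estimate of the gap at B3LYP-D3(BJ)/def2-SVP, usually to within 0.6 kcal/mol; a barrier by itself moves by 0.4 kcal/mol in the median, at least twice as far as a gap (0.2 kcal/mol); the 0.6 kcal/mol comes from the spread of the gaps' moves and says nothing of the error of either level. This pair's own move of the gap, 0.5 kcal/mol, lies within the 0.6 kcal/mol that covers eight cases of ten; the order of the two is called at B3LYP/def2-SVP and too close to call at B3LYP-D3(BJ)/def2-SVP.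

How often such an estimate holds was counted on some computed cases of the class; for further cases it may hold less often.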